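On seeing the structures, the forecaster thought of an exchange of two oxygen atoms between two neighbouring carbons. The reactant `C[O:2][C:7]1(N)C[O:3][CH2:6]1` is a four-membered ring that holds O3, C6 and C7, and C7 bears an amino group and the methoxy oxygen O2. The product `C[O:2][CH2:6][C@:7]1(N)C[O:3]1` is a three-membered ring that holds O3 and C7, and C6 is now a methylene group outside the ring, bonded to O2. Four bonds change between the two drawings: C7-O3 forms, C6-O2 forms, C7-O2 breaks and C6-O3 breaks. The four reacting atoms make up a ring of four at the saddle point.

The forecaster reasoned that four bonds would have to be partly made or partly broken at once in a compact arrangement. It reasoned that the overlap in such an arrangement would be poor and that no pi system would help. A costly exchange was therefore expected. The forecaster argued that the amino group on C7 should support positive character at that carbon when O2 departs, and that this should take away only a part of the cost. On the energy of the two sides, the forecaster judged that the two rings should be of like energy, so that the product should lie close to the reactant. From this balance and from the symmetry of the exchange, the forecaster concluded that the transition state should be central. On the two forming bonds, the forecaster thought that O3 should begin near C7 across the ring, so that C7-O3 should be the shorter of the two at the saddle point. It expected C6-O2 to remain more extended.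

The geometry comes first. At the saddle point the calculation gives 2.02 Å for C7-O3 and 2.03 Å for C6-O2 and 2.06 Å for C7-O2 and 1.97 Å for C6-O3 at the transition state. For the two forming bonds, C7-O3 at the transition state, 2.02 Å, and C6-O2, 2.03 Å, are about the same. For the two breaking bonds, C6-O3 at the transition state, 1.97 Å, is shorter than C7-O2, 2.06 Å.

How far each bond has changed is a matter of bond orders, and here charges are IAO charges and bond orders are Wiberg bond orders in the IAO basis, at B3LYP-D3(BJ)/def2-SVP on the data set's geometries. For the bonds that break, C7-O2 has made 70% of its change in bond order at the transition state, and C6-O3 has made 52% of its change in bond order. For the bonds that form, C7-O3 has made 15% of its change in bond order, and C6-O2 has made 32% of its change in bond order. At C7, C7-O2 is further along than C7-O3 at the transition state. At C6, C6-O3 is further along than C6-O2 at the transition state. Over the whole set, the four forming and breaking bonds have made 42% of their change in bond order on average at the transition state, and the calculation gives a synchronicity of 0.71 at the transition state. The charges that the calculation gives for the two oxygen atoms are -0.56 e on O2 at the transition state and -0.54 e on O3, and those for the two carbon atoms are 0.28 e on C7 and -0.04 e on C6.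

The energies need a convention: the level is B3LYP-D3/TZVP in the gas phase and the energies are given in electronic energy, unless something else is named; a barrier is counted from the reactant as the data set optimised it on its own. The RGD1 data set gives the energies, at B3LYP-D3/TZVP; ours, on the set's geometries, are the bond orders and charges, at B3LYP-D3(BJ)/def2-SVP; the set assigned the saddle point to this reaction with a trained classifier, and it reports no path followed from it at a DFT level. For the forward direction the calculation gives a barrier in electronic energy at B3LYP-D3/TZVP in the gas phase (above the reactant as the data set optimised it on its own) that comes to 66.9 kcal/mol. Between the two sides it gives a -1.4 kcal/mol reaction energy in electronic energy at B3LYP-D3/TZVP in the gas phase (between the molecules of the two sides, each as the data set optimised it on its own). For the way back it gives a reverse barrier in electronic energy at B3LYP-D3/TZVP in the gas phase (above the product as the data set optimised it on its own) that comes to 68.3 kcal/mol.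

The verdicts can now be set out item by item. On the ring-closing bond: the blind forecast of 1.95 Å for C7-O3 at the transition state came out 0.07 Å too short, which counts as a hit. On the bond to the methoxy oxygen: the forecast of 2.05 Å for C6-O2 came out 0.02 Å too long, which counts as a hit. On the position of the saddle point: the blind forecast that the transition state would be central holds: the transition state is central. On the height of the barrier: the blind forecast of 42.0 kcal/mol for the barrier in electronic energy at B3LYP-D3/TZVP in the gas phase (above the reactant as the data set optimised it on its own) came out 24.9 kcal/mol too low.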